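Look first at what sits on the reacting atoms of `CC/[CH:5]=[CH:2]/[CH2:7][CH2:3]/[CH:1]=[CH:6]/C`. C5 carries an ethyl group and C6 a methyl group, and each is the outer end of a double bond drawn trans. Between the two alkenes lie the methylene carbons C7 and C3, joined to each other. Which bonds must change to reach `CC[C@H:5]([C@@H:6](C)[CH:1]=[CH2:3])[CH:2]=[CH2:7]`? C3-C7 breaks and C6-C5 forms. C6-C1 drops to a single bond, and C2-C5 drops to a single bond. C1-C3 rises to a double bond, and C7-C2 rises to a double bond. You end with two vinyl groups on two neighbouring stereocentres, and the reacting atoms pass through a ring of six atoms in a chair shape.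

What would you say about the energies from the drawing alone? The forecaster reasoned that small alkyl groups on the alkene ends should give the developing bonds no stabilisation. It expected the barrier to sit close to that of an unsubstituted parent diene. For the reaction energy, the forecaster argued that trading two disubstituted alkenes for two monosubstituted ones should cost energy, and it expected branching of the saturated skeleton to repay only part of that.

Now you need a convention: unless something else is named, an energy here is an electronic energy at ωB97M-V/def2-TZVP on geometries from B3LYP-D3(BJ)/def2-SVP in the gas phase, and a barrier is counted from the reactant at its lowest located minimum. For this chair saddle point the calculation finds a 40.9 kcal/mol barrier in electronic energy above the reactant at its lowest located minimum at ωB97M-V/def2-TZVP//B3LYP-D3(BJ)/def2-SVP in the gas phase. The blind forecast of 34.0 kcal/mol for the barrier in electronic energy above the reactant at its lowest located minimum at ωB97M-V/def2-TZVP//B3LYP-D3(BJ)/def2-SVP in the gas phase came out 6.9 kcal/mol too low. Across the whole step you get a reaction energy in electronic energy between the separate, relaxed molecules of the two sides at ωB97M-V/def2-TZVP//B3LYP-D3(BJ)/def2-SVP in the gas phase that comes to 2.7 kcal/mol. On that quantity, the blind forecast of 5.0 kcal/mol for the reaction energy in electronic energy between the separate, relaxed molecules of the two sides at ωB97M-V/def2-TZVP//B3LYP-D3(BJ)/def2-SVP in the gas phase came out 2.3 kcal/mol too high.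

How does the same saddle point read elsewhere? Keeping the structures of the saddle point and of the minima on both sides as B3LYP-D3(BJ)/def2-SVP gave them, the barrier in electronic energy above the reactant at its lowest located minimum in the gas phase is 35.1 kcal/mol at B3LYP-D3(BJ)/def2-SVP, 38.8 kcal/mol at M06-2X/6-31G(d), 37.3 kcal/mol at PBE0-D3(BJ)/def2-SVP, 41.7 kcal/mol at ωB97X-D/def2-TZVP and 40.9 kcal/mol at ωB97M-V/def2-TZVP. Take the shifts one by one: set against B3LYP-D3(BJ)/def2-SVP, PBE0-D3(BJ)/def2-SVP//B3LYP-D3(BJ)/def2-SVP raises the barrier, counted from the reactant at its lowest located minimum, by 2.2 kcal/mol, both in electronic energy in the gas phase. Next, set against B3LYP-D3(BJ)/def2-SVP, M06-2X/6-31G(d)//B3LYP-D3(BJ)/def2-SVP raises the barrier, counted from the reactant at its lowest located minimum, by 3.7 kcal/mol, both in electronic energy in the gas phase. Finally, set against B3LYP-D3(BJ)/def2-SVP, ωB97X-D/def2-TZVP//B3LYP-D3(BJ)/def2-SVP raises the barrier, counted from the reactant at its lowest located minimum, by 6.5 kcal/mol, both in electronic energy in the gas phase.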